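`C/[N:3]=[C:8](\C)[O:5][c:4]1ccccc1C(F)(F)F`

The bonds C4-N3 and C4-O5 are the ones at issue in `C/[N:3]=[C:8](\C)[O:5][c:4]1ccccc1C(F)(F)F>>C[N:3]([C:8](C)=[O:5])[c:4]1ccccc1C(F)(F)F`. As drawn, from left to right, this step is a Chapman rearrangement. C4-N3 forms. C4-O5 breaks. The reactant is an aryl imidate, and C8 is the carbon at its heart: it carries a methyl group, a double bond to N3 and a single bond to O5. N3 bears a methyl group of its own, and the drawing places that methyl on the same side of the double bond as the methyl on C8. O5 links C8 to C4, a carbon of a six-membered benzene ring. C4 carries no hydrogen, and one of its two ring neighbours carries a trifluoromethyl group, ortho to the oxygen. O5 and N3 are both bonded to C8, which puts them one atom apart, and the aryl group passes across that one carbon from oxygen to nitrogen. In the same step O5-C8 rises to a double bond and C8-N3 drops to a single bond. The product is an amide and an isomer of the reactant. Its C8 is a carbonyl carbon bearing O5 and the methyl group, and its N3 is bonded to three carbons: C8, the ring carbon C4 and the methyl carbon. The trifluoromethyl group now stands ortho to the nitrogen. Every barrier is taken from the reactant at its lowest located minimum; the level is B3LYP-D3(BJ)/def2-SVP throughout, and the kind of energy is electronic; a solvent model enters by single points alone, on the geometries optimised in the gas phase. For this step the calculation gives a barrier of 36.7 kcal/mol in the gas phase and of 35.6 kcal/mol in a conductor-like polarizable continuum model of toluene, a shift of -1.1 kcal/mol with the change of medium. In the class as counted, 151 steps, this change of medium moves the barrier by -1.1 kcal/mol in the median; -1.9 kcal/mol to -0.6 kcal/mol covers eight of ten steps; this step belongs to those counted and lies within that span. With a further step of the class in view, the barrier in the gas phase less 1.1 kcal/mol serves as the estimate of the one in the conductor-like model of toluene; the margin on that is 0.8 kcal/mol, the farthest that the span runs from its median; the margin is on the shift alone, not on how true the continuum model is; at 0.8 kcal/mol the margin is over half of the median's 1.1 kcal/mol: the rule says which way the barrier shifts rather than how far. For the step at hand, 36.7 kcal/mol less 1.1 kcal/mol gives 35.6 kcal/mol, the very value computed in the conductor-like model of toluene, to the tenth; the barrier in the gas phase, left as it is, lies 1.1 kcal/mol from the value computed in the conductor-like model of toluene.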